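`C[C:6](=[CH:2]\O)/[C:9](O)=[CH:1]\N`

The bonds to settle are C2-C1, C9-C1, C9-C6 and C6-C2, in this reaction: `C[C:6](=[CH:2]\O)/[C:9](O)=[CH:1]\N>>C[C:6]1=[C:9](O)[CH:1](N)[CH:2]1O`. Sorted by what happens to the bonds, this step stands with steps that start from one molecule, from a public data set, recomputed alike, in which likewise a carbon-carbon bond forms, a carbon-carbon single bond becomes a double bond and two carbon-carbon double bonds become single bonds. For the class it counts which bonds change and which of them share an atom, nothing else in the molecule; no member has more than 10 non-hydrogen atoms.

What is the starting molecule? It is an open-chain diene whose four-carbon backbone runs C2, C6, C9, C1, with the double bonds C6-C2 and C9-C1 joined by the single bond C9-C6.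

What sits on those four carbons? C2 bears a hydroxy group and one hydrogen, C6 a methyl group, C9 another hydroxy group, and C1 an amino group and one hydrogen.

Which bonds change, and how? C2-C1 forms and links the two ends of the backbone. C6-C2 drops to a single bond. C9-C1 drops to a single bond. C9-C6 rises to a double bond.

What is new in the product? It is a cyclobutene, a ring of four carbons closed by C2-C1. C1 and C2 now each have four single bonds, and the methyl group on C6 and the hydroxy group on C9 stand on the ring's double bond.

Both barriers are electronic energies in the gas phase, counted from the minimum at the reactant end of the path, on geometries from B3LYP-D3(BJ)/def2-SVP. 35.8 kcal/mol at B3LYP/def2-SVP, 35.5 kcal/mol at B3LYP-D3(BJ)/def2-SVP: this step's barrier moves by -0.3 kcal/mol between the two. The class's own record, 388 steps computed alike: a median move of -0.5 kcal/mol, eight of ten from -1.2 kcal/mol to +0.1 kcal/mol: this step lies inside that span. In the median the class hardly moves, by -0.5 kcal/mol: what matters is the allowance; for a next step computed alike expect the barrier at B3LYP-D3(BJ)/def2-SVP within 0.7 kcal/mol of its barrier at B3LYP/def2-SVP plus the class's median: in the class itself that held for eight of ten or more of the steps. For this step the sum of 35.8 kcal/mol and the median is 35.3 kcal/mol; the barrier at B3LYP-D3(BJ)/def2-SVP is 35.5 kcal/mol, 0.2 kcal/mol away, within the allowance; without the median the distance is 0.3 kcal/mol. The 388 steps counted include this step.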